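`C[C:1]1(C)[O:2][CH:9]=[C:4]1c1ccc(C(F)(F)F)cc1>>C[C:1](C)=[C:4](c1ccc(C(F)(F)F)cc1)[CH:9]=[O:2]`

`C[C:1]1(C)[O:2][CH:9]=[C:4]1C(=O)C(F)(F)F>>C[C:1](C)=[C:4](C(=O)C(F)(F)F)[CH:9]=[O:2]`

The two reactions drawn here belong to one class: read from left to right, each is a four-electron ring opening of a 2H-oxete.

The ring is the same in the 4-(trifluoromethyl)phenyl member and the trifluoroacetyl member: four atoms, one oxygen and three carbons, with two methyl groups on one ring carbon and a hydrogen on another. In the labels of the drawing, O2 is bonded to C1 and to C9, C1 carries the two methyl groups, C9 carries the hydrogen, and C4 closes the ring, bonded to C1 and doubly bonded to C9.

In both reactions the drawn change is the same. O2-C1 breaks, and no bond forms between atoms that were unbonded in the reactant. O2-C9 rises to a double bond, C4-C1 rises to a double bond, and C9-C4 drops to a single bond.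

The one group that differs sits on C4. The 4-(trifluoromethyl)phenyl member has a benzene ring bonded there, with a trifluoromethyl group at the ring position opposite that attachment. The trifluoroacetyl member has a carbonyl carbon bonded there, and that carbon carries a trifluoromethyl group. C4 is an atom whose two ring bonds both change order, and it is bonded to C1, one end of the breaking bond; it is itself no end of that bond.

Each product is an open-chain aldehyde, with C9 as its carbonyl carbon. C4 bears the varied group and is doubly bonded to C1, which keeps its two methyl groups.

The two barriers have one kind of zero: the reactant at its lowest located minimum; two barriers that lie 1.0 kcal/mol or less apart count as too close to call; the kind of energy and the level stay the same throughout: electronic energy, at B3LYP-D3(BJ)/def2-SVP; each structure is the one optimised in the gas phase, and the solvent model is laid on it by a single point.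

The 4-(trifluoromethyl)phenyl member comes to a barrier of 24.1 kcal/mol in the gas phase, the trifluoroacetyl member to one of 18.9 kcal/mol; the trifluoroacetyl member's is the lower by 5.2 kcal/mol.

In a conductor-like polarizable continuum model of toluene one finds a barrier of 22.9 kcal/mol for the 4-(trifluoromethyl)phenyl member and of 17.6 kcal/mol for the trifluoroacetyl member: the trifluoroacetyl member has the lower one, by 5.3 kcal/mol.

Set against the gas phase, the conductor-like model of toluene moves the 4-(trifluoromethyl)phenyl member's barrier by -1.2 kcal/mol and the trifluoroacetyl member's by -1.3 kcal/mol: the gap (the trifluoroacetyl member's barrier less the 4-(trifluoromethyl)phenyl member's) goes from -5.2 kcal/mol to -5.3 kcal/mol and so moves by 0.1 kcal/mol.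

Taking the counted pairs of the class together, 368 pairs of 264 reactions, the sizes of the moves have these medians: 1.0 kcal/mol for a barrier, 0.2 kcal/mol for a gap; for eight of ten gaps the move is 0.5 kcal/mol or less; counted over the 296 pairs whose gap is called in the gas phase: the same order in the conductor-like model of toluene in 289, the other order in none, too close to call in 7; the count holds this pair too.

With a further pair of the class in view, the gap in the conductor-like model of toluene is usually found within 0.5 kcal/mol of the gap in the gas phase; a barrier by itself moves by 1.0 kcal/mol in the median, at least twice as far as a gap (0.2 kcal/mol); how true the continuum model is lies outside these numbers.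

The gap of this pair moves by 0.1 kcal/mol, which lies within the 0.5 kcal/mol of eight in ten; the pair's order holds: the trifluoroacetyl member has the lower barrier in the gas phase and in the conductor-like model of toluene.

How often such an estimate holds was counted on some computed cases of the class; for further cases it may hold less often.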